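Read off the structures as drawn, the reacting atoms carry a chlorine, a fluorine and an ester group: `Cl[C:2]#[N+:5][O-:1].COC(=O)[C:3](F)=[CH2:7]>>COC(=O)[C@@:3]1(F)[O:1][N:5]=[C:2](Cl)[CH2:7]1`. As drawn, from left to right, this step is a 1,3-dipolar cycloaddition of a nitrile oxide to an alkene.

What is the nitrile oxide? It is a chain of three atoms. C2 bears the chlorine and is joined by a triple bond to N5, and N5 is bonded to O1. N5 carries a formal positive charge and O1 a formal negative charge. Chlorine is the one substituent of the chain, at its carbon end.

What is the alkene? Its double bond joins C3 and C7. C7 is a methylene end, with two hydrogens as its only substituents. C3 bears the fluorine and the ester group, a methyl ester attached through its carbonyl carbon, and it carries no hydrogen.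

Which atoms meet? The two ends of the chain bond to the two ends of the double bond. C2-C7 forms, which joins the chlorine-bearing carbon to the methylene end. O1-C3 forms, which joins the oxygen to the carbon that holds the fluorine and the ester group.

What becomes of the multiple bonds? C2-N5, a triple bond as drawn, drops to a double bond. C7-C3 drops to a single bond. The formal charges on N5 and O1 are gone from the drawn product.

What is new in the product? The two new bonds close a five-membered ring in which oxygen and nitrogen are neighbours, and C3 is now a drawn stereocentre bearing the ring oxygen, the fluorine and the ester group.

Both barriers count from the separated molecules, at B3LYP-D3(BJ)/def2-SVP in the gas phase, with geometries and harmonic frequencies of that level; in this class two molecules meet at the saddle point. Added here is the change in zero-point energy, the energy that a molecule's vibrations keep even at absolute zero. 2.4 kcal/mol in electronic energy, 3.1 kcal/mol with zero-point energy: a correction of +0.7 kcal/mol. Over 1,460 counted reactions of the class: a median of +0.8 kcal/mol, +0.2 kcal/mol to +1.2 kcal/mol for four in five. Among these reactions a correction of +0.8 kcal/mol brought the electronic barrier to the one with zero-point energy, within a margin of 0.6 kcal/mol, in at least four cases in five. Here: 3.2 kcal/mol by the sum, 3.1 kcal/mol by the calculation: 0.1 kcal/mol apart, inside the margin.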